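Let us take this case from the side of somebody with no computer at hand. What could the forecaster see? The drawn structures, the bonds that change, and the questions asked. What could it not see? Any number from the calculation.

Here is the whole step: `C[CH:7]=[CH2:5].N[CH:6](N)[NH2:4]>>N[C:6](N)=[NH:4].C[CH2:7][CH3:5]`. You have two reactants, `[CH2:5]=[CH:7]C` and `N[CH:6](N)[NH2:4]`, and two products, `[NH:4]=[C:6](N)N` and `C[CH2:7][CH3:5]`. Read the bonds off the drawing with me. H6-C6 breaks and C7-H6 forms. H4-N4 breaks and C5-H4 forms. C6-N4 rises to a double bond, and C7-C5 drops to a single bond. Count the reacting atoms and you find six, so they close a ring of six atoms at the saddle point.

How did the forecaster reason from there? The forecaster reasoned that the three amino groups on C6 weaken the bond to H6. It thought that the loss of H6 is rewarded by the delocalised core of the nitrogen product. H6 should therefore leave with hydride-like character, and H4 should leave N4 with proton-like character. The forecaster argued that two bonds breaking at once and the loss of the alkene's pi bond still cost energy, but it expected the weak bond at C6 to hold that cost down. The forecaster judged that the transition state would be central. It expected H6-C6 to be stretched more than H4-N4, since it thought that the hydride-like transfer would be the more advanced one.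

Now to the calculation, geometry first. The saddle point shows lengths of 1.29 Å for C7-H6 and 1.54 Å for C5-H4 and 1.43 Å for H6-C6 and 1.19 Å for H4-N4 at the transition state. How far has each bond changed there? One convention before the answer: bond orders are Wiberg bond orders in the IAO basis and charges are IAO charges, at B3LYP-D3(BJ)/def2-SVP on the data set's geometries. For the pair of bonds at H6, the calculation gives that H6-C6 has made 59% of its change in bond order at the transition state, and C7-H6 has made 58% of its change in bond order. For the pair of bonds at H4, it gives that H4-N4 has made 36% of its change in bond order, and C5-H4 has made 34% of its change in bond order. Over all four, the four forming and breaking bonds have made 47% of their change in bond order on average. Comparing the two breaking bonds: at the transition state, H4-N4 is less advanced than H6-C6.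

How high is the saddle point? You need the convention for energies: barriers are counted from the separate reactants, each as the data set optimised it on its own; unless something else is named they are given in electronic energy, in the gas phase, at B3LYP-D3/TZVP. The energies are the RGD1 data set's own, at B3LYP-D3/TZVP; the set assigned the saddle point to this reaction with a trained classifier and reports no path followed from it at a DFT level; bond orders and charges are ours, at B3LYP-D3(BJ)/def2-SVP on the data set's geometries. The calculation gives a barrier of 40.6 kcal/mol in electronic energy at B3LYP-D3/TZVP in the gas phase (above the separate reactants, each as the data set optimised it on its own). Between the two sides it gives a reaction energy of -23.3 kcal/mol in electronic energy at B3LYP-D3/TZVP in the gas phase (between the molecules of the two sides, each as the data set optimised it on its own). For the way back it gives a reverse barrier of 63.9 kcal/mol in electronic energy at B3LYP-D3/TZVP in the gas phase (above the separate products, each as the data set optimised it on its own).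

Now the verdicts, one at a time. On the look of the saddle point: the blind forecast that the transition state would be central holds: the transition state is central. On the breaking bond at carbon: the blind forecast of 1.38 Å for H6-C6 at the transition state came out 0.05 Å too short, which counts as a hit. On the breaking bond at nitrogen: the forecast of 1.18 Å for H4-N4 came out 0.01 Å too short, which counts as a hit. And on the height: the blind forecast of 30.0 kcal/mol for the barrier in electronic energy at B3LYP-D3/TZVP in the gas phase (above the separate reactants, each as the data set optimised it on its own) came out 10.6 kcal/mol too low.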